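How high is the barrier when the fluorophenyl nitrile oxide meets the terminal alkene of the substrate? Here is the reaction as drawn: `[CH2:3]=[CH:8][C@H]1CC(NC(/C(C#N)=N/OC)=O)=NO1.c1(F)ccc([C:9]#[N+:6][O-:1])cc1>>c1(ccc(cc1)[C:9]1=[N:6][O:1][C@H:8]([C@H]2CC(=NO2)NC(/C(C#N)=N/OC)=O)[CH2:3]1)F`. The drawing shows a cycloaddition of a nitrile oxide to a terminal alkene.

Start with what you can read off the drawing. On the alkene, C3 is the terminal carbon and carries only hydrogens. C8 carries one hydrogen and the ring carbon next to the ring oxygen. Neither the amide nor the cyano group stands on a reacting atom. On the nitrile oxide, C9 bears the para-fluorophenyl ring, N6 has a formal plus charge and O1 a formal minus charge. Each reactant is neutral overall.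

What has to change? C3-C9 forms, and C8-O1 forms. C3-C8 falls to a single bond, and C9-N6 is drawn triple on the left and double on the right. Does any bond break? As drawn, none does. In the product you find a second five-membered ring, linked to the old one by a single bond.

That leaves you with questions for the transition state. How long are the new contacts there? How much bond order do they carry? Both energies and geometries come from OrbMol v2 (a neural network potential). The potential stands in for ωB97M-V with def2-TZVPD. Geometries and energies both include a correction from a small network trained on like steps at the potential's target DFT level.

Take the lengths. The optimised structure shows lengths of 2.14 Å for C3-C9 and 2.25 Å for C8-O1 at the transition state. For comparison, you have a C3-C9 distance of 1.50 Å at the path's end and C8-O1 measuring 1.44 Å at the path's end.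

Next, the yardstick for bonding: charges and Wiberg bond orders come from GFN2-xTB. For the new contacts you find a C3-C9 bond order of 0.28 at the saddle point, alongside a C8-O1 bond order of 0.20. What about the bonds inside each reactant? The alkene part shows a C3-C8 bond order of 1.68 at the saddle. In the nitrile oxide part you see a C9-N6 bond order of 2.08, together with an N6-O1 bond order of 1.37.

Now the energies, and one note on them: gas-phase electronic energy is meant, counted from the isolated molecules. So how high is it? The calculation returns an activation barrier of 10.4 kcal/mol. And where does the step finish? You come out with a reaction energy of -57.3 kcal/mol between the separate, relaxed molecules of both sides. The barrier belongs to one starting conformer.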